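A: Start from the drawn structures. The hydrogen member is `C[N:2]1[C:8](=O)C[CH:4]=[C:7]1N`, a ring of five atoms in which N2 carries a methyl group and sits between the carbonyl carbon C8 and C7, the carbon with the amino group. C7 is double-bonded to C4, and one methylene group links C4 back to C8.

B: And the methyl member?

A: `C[C:4]1=[C:7](N)[N:2](C)[C:8](=O)C1`. The same ring, with a methyl group on C4 where the other has a hydrogen.

B: Where does C4 stand among the reacting atoms?

A: It is one of them. The step is `C[N:2]1[C:8](=O)C[CH:4]=[C:7]1N>>C/[N:2]=[C:7](\N)[CH:4]1C[C:8]1=O`. N2-C8 breaks and C8-C4 forms, so a ring of three carbons closes around the carbonyl group. C7-C4 drops to a single bond and N2-C7 rises to a double bond. The four reacting atoms form a ring of four at the transition state.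

B: The varied group then stands on an atom that receives a new bond. What does it do to the height of the climb? Does it change where the step ends, or what C4 carries at the transition state?

A: A word on convention comes before any energy: energies are given in electronic energy at ωB97M-V/def2-TZVP//B3LYP-D3(BJ)/def2-SVP in the gas phase, unless something else is named, and a barrier is counted from the minimum at the reactant end of the path. For the two climbs, the calculation finds that the barrier in electronic energy above the minimum at the reactant end of the path at ωB97M-V/def2-TZVP//B3LYP-D3(BJ)/def2-SVP in the gas phase of the methyl member and that of the hydrogen member lie 0.4 kcal/mol apart, which counts as about the same.

B: Now the transition states themselves. The methyl group is on C4. The bond to ask about is C8-C4, then its counterpart N2-C8.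

A: For what those words mean, the charges are IAO charges and the bond orders are of Wiberg's kind, in the IAO basis, at B3LYP-D3(BJ)/def2-SVP. By the calculation, the two members are about the same in the share of its change in bond order that C8-C4 has made, the share of its change in bond order that N2-C8 has made, the charge on C8 and the charge on N2, all at the transition state.

B: That covers both bonds and two of the four atoms. How is it with C4 itself?

A: There the calculation finds that the charge on C4 at the transition state of the methyl member, -0.14 e, is more positive than that at the transition state of the hydrogen member, -0.31 e.

B: Where along the path do the two saddle points lie?

A: According to the calculation, the transition state is late in both members.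

B: And the end of the step, the three-membered ketone with its amidine side group?

A: Between the two ends of the path the calculation finds that the reaction energy in electronic energy between the minima at the two ends of the path at ωB97M-V/def2-TZVP//B3LYP-D3(BJ)/def2-SVP in the gas phase for the hydrogen member, 44.4 kcal/mol, and that for the methyl member, 44.5 kcal/mol, are about the same.

B: One last check: what do the climbs come to on the energies of the geometries' own level?

A: There the calculation gives a barrier for the hydrogen member of 65.7 kcal/mol in electronic energy above the minimum at the reactant end of the path at B3LYP-D3(BJ)/def2-SVP in the gas phase.

B: And for the other member?

A: It gives a barrier for the methyl member of 66.1 kcal/mol in electronic energy above the minimum at the reactant end of the path at B3LYP-D3(BJ)/def2-SVP in the gas phase.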